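Take the drawing as your starting point: `N#Cc1ccc([C:7]#[N+:4][N-:10][C:3]2=[C:1]([CH3:2])CCC2)cc1>>N#Cc1ccc(/[CH:7]=[N:4]/[N:10]=[C:3]2/CCC[C:1]2=[CH2:2])cc1`. Which groups sit at the reacting atoms? C7 carries a benzene ring with a cyano group para to it, and C2 is the carbon of a methyl group on C1. As drawn, from left to right, this step is a [1,6] shift of hydrogen from a methyl group, cis to the dipole on the far carbon of the vinyl group, to the nitrile carbon of an N-vinyl nitrile imine, giving an azine. This shift is one of two rival steps of this nitrile imine, and this calculation does not show it to beat the other, ring closure to a 4H-pyrazole.

What is the molecule on the left? It is a neutral molecule with two formal charges: the plus charge stands on N4 and the minus charge on N10. C7 is triple-bonded to N4, and C7 holds no hydrogen. The carbocycle on the left has five ring atoms, and C1-C3 is its double bond. What is the molecule on the right? It is the azine, an isomer of the left-hand molecule, and it carries no formal charge at all.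

Which bonds are new, and which are gone? H2-C7 is the new bond, and H2-C2 is the bond that is lost. You can trace the path of H2 by counting along the chain: C2, C1, C3, N10, N4, C7, six atoms from end to end. The other bonds along that chain, except N10-N4, change their drawn order. C2-C1 rises to a double bond, which makes C2 a methylene end outside the ring. C1-C3 drops to a single bond. C3-N10 rises to a double bond. N4-C7 goes from triple to double, and C7 now bears the former H2.

The geometries, the harmonic frequencies and the energies all come from one level, B3LYP-D3(BJ)/def2-SVP in the gas phase; a reaction energy here is the product side's energy less the reactant side's, taken between the reactant and the product, each at its lowest located minimum; the class is one in which one molecule becomes another; the free energies refer to 298.15 K and to ideal gases at 1 atm each; by the entropy term is meant minus the temperature times the step's change of entropy: plus where entropy falls, minus where it rises. The correction of this step is +2.0 kcal/mol: its reaction energy is -20.9 kcal/mol in electronic energy and -18.9 kcal/mol in free energy. By itself the entropy term is +1.9 kcal/mol: no molecule is gained or lost, so almost none of the free motion becomes vibration, or vibration free motion; the rest of the correction, +0.1 kcal/mol, is zero-point energy and thermal enthalpy. For the 17,607 computed steps of whatever class in which one molecule becomes another, the largest with 26 non-hydrogen atoms, the middle one of the corrections is +0.1 kcal/mol; four in five stay between -1.6 kcal/mol and +3.1 kcal/mol; for any such step of a class not counted here the rule by the count of molecules lets the electronic reaction energy stand as the estimate; margin 3.0 kcal/mol. Among 99 counted steps of this class the median correction is +1.4 kcal/mol; +0.6 kcal/mol to +2.5 kcal/mol holds four in five; this step's own correction lies inside that range. The class's rule gives a further step's reaction energy in free energy as its electronic reaction energy plus 1.4 kcal/mol, and its margin is 1.1 kcal/mol, that range's farthest reach from its median, which covers at least four in five of the counted steps; what the margin covers is the correction's spread, not the error of a reaction energy; the class's margin, 1.1 kcal/mol, is more than half of its median correction's 1.4 kcal/mol: the class's rule tells the sign of the correction rather than its size. Here the rule by the count of molecules leaves -20.9 kcal/mol as it stands, and the calculation gives -18.9 kcal/mol: a gap of 2.0 kcal/mol, inside that rule's margin of 3.0 kcal/mol. By the class's median, -20.9 kcal/mol plus 1.4 kcal/mol, the estimate for this step is -19.5 kcal/mol: a gap of 0.6 kcal/mol to the computed -18.9 kcal/mol, inside the class's margin of 1.1 kcal/mol; here the class's rule comes nearer. On the same geometries the more reliable ωB97M-V/def2-TZVP gives this step an electronic reaction energy of -28.9 kcal/mol.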